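`[H]/[N:7]=[C:1](\N)C[CH:8](N)[OH:5]`

The ring in which the bonds change has six members at the saddle point: C1, N7, H5, O5, C8 and H8. It is read directly from the labelled reaction `[H]/[N:7]=[C:1](\N)C[CH:8](N)[OH:5]>>N[CH:1](C[C:8](N)=[O:5])[NH2:7]`. In the reactant `[H]/[N:7]=[C:1](\N)C[CH:8](N)[OH:5]`, C8 carries an amino group, a hydroxyl group and the hydrogen H8, and a methylene group links it to C1, the carbon of the amidine unit.

Two hydrogens change their partners in this one step. C8-H8 breaks and C1-H8 forms, which takes a hydrogen from one carbon to the other. O5-H5 breaks and N7-H5 forms, which takes the hydroxyl hydrogen to the imine nitrogen. Along with this, C8-O5 rises to a double bond and C1-N7 drops to a single bond. The product `N[CH:1](C[C:8](N)=[O:5])[NH2:7]` is thus an amide at C8, while C1 now holds two amino groups and the former H8.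

The saddle point and the minima on both sides were optimised at B3LYP-D3(BJ)/def2-SVP in the gas phase; every other level treated below is a single point on those geometries. What remains open can be put as questions. How high is the barrier of this double hydrogen transfer at the level of the geometries? What do the other levels give for the same saddle point, and which way does each of them differ? What is the share of the dispersion term?

One convention is needed before any value is quoted: energies are given in electronic energy at B3LYP-D3(BJ)/def2-SVP in the gas phase, unless something else is named, and a barrier is counted from the minimum at the reactant end of the path.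

For the barrier, on the geometries optimised at B3LYP-D3(BJ)/def2-SVP, the saddle point's and those of the minima on both sides, the barrier in electronic energy above the minimum at the reactant end of the path in the gas phase comes to 46.0 kcal/mol at B3LYP-D3(BJ)/def2-SVP, 47.5 kcal/mol at B3LYP/def2-SVP, 54.0 kcal/mol at M06-2X/def2-TZVP and 51.7 kcal/mol at ωB97M-V/def2-TZVP.

The reaction energies form a separate matter. The calculation at the level of the geometries yields a reaction energy in electronic energy between the minima at the two ends of the path at B3LYP-D3(BJ)/def2-SVP in the gas phase that comes to -13.8 kcal/mol. With the dispersion term left out, one finds a reaction energy in electronic energy between the minima at the two ends of the path at B3LYP/def2-SVP//B3LYP-D3(BJ)/def2-SVP in the gas phase that comes to -13.8 kcal/mol. The next single point gives a reaction energy in electronic energy between the minima at the two ends of the path at M06-2X/def2-TZVP//B3LYP-D3(BJ)/def2-SVP in the gas phase that comes to -12.8 kcal/mol. The remaining one returns a reaction energy in electronic energy between the minima at the two ends of the path at ωB97M-V/def2-TZVP//B3LYP-D3(BJ)/def2-SVP in the gas phase that comes to -13.8 kcal/mol.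

The shifts of the barrier come in the same order of levels. As to the dispersion term, at B3LYP-D3(BJ)/def2-SVP, in electronic energy, the D3(BJ) dispersion term lowers the barrier, counted from the minimum at the reactant end of the path, by 1.5 kcal/mol. For the second single point, set against B3LYP-D3(BJ)/def2-SVP, M06-2X/def2-TZVP//B3LYP-D3(BJ)/def2-SVP raises the barrier, counted from the minimum at the reactant end of the path, by 8.0 kcal/mol, both in electronic energy in the gas phase. For the third, set against B3LYP-D3(BJ)/def2-SVP, ωB97M-V/def2-TZVP//B3LYP-D3(BJ)/def2-SVP raises the barrier, counted from the minimum at the reactant end of the path, by 5.7 kcal/mol, both in electronic energy in the gas phase.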